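`CC(=O)c1ccc(-[n:7]2[n:4][c:3](C)[o:8][c:2]2=O)cc1`

A: Start with the ring. N7 is bonded to a phenyl ring that carries an acetyl group, and it is also bonded to N4 and C2. C3 carries a methyl group, C2 carries a carbonyl oxygen, and O8 links C3 to C2. That makes a five-membered ring.

B: And the step as drawn?

A: It is `CC(=O)c1ccc(-[n:7]2[n:4][c:3](C)[o:8][c:2]2=O)cc1>>CC(=O)c1ccc([N-:7][N+:4]#[C:3]C)cc1.O=[C:2]=[O:8]`.

B: Which ring bonds have to go?

A: C3-O8 breaks and N7-C2 breaks. C2 departs with O8 and its carbonyl oxygen as carbon dioxide. On the right, C3-N4 is drawn as a triple bond and C2-O8 as a double bond. The step drawn here, read from left to right, is a loss of carbon dioxide from a 1,3,4-oxadiazol-2(3H)-one to a nitrile imine.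

B: Where were the structures found?

A: The saddle point and the minima on both sides were optimised at B3LYP-D3(BJ)/def2-SVP in the gas phase. Every other level here is a single point on those geometries.

B: Then two things are open. How high is the barrier at the geometry's own level, and how far does the number differ at the others?

A: Barriers are counted from the reactant at its lowest located minimum; unless something else is named they are given in electronic energy, in the gas phase, at B3LYP-D3(BJ)/def2-SVP. The calculation finds a barrier in electronic energy above the reactant at its lowest located minimum at B3LYP-D3(BJ)/def2-SVP in the gas phase that comes to 53.3 kcal/mol.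

B: And the single points?

A: The first of them gives a barrier in electronic energy above the reactant at its lowest located minimum at B3LYP/def2-SVP//B3LYP-D3(BJ)/def2-SVP in the gas phase that comes to 53.1 kcal/mol. The second gives a barrier in electronic energy above the reactant at its lowest located minimum at M06-2X/def2-TZVP//B3LYP-D3(BJ)/def2-SVP in the gas phase that comes to 58.5 kcal/mol.

B: Now the reaction energies, in the same order.

A: The geometry's own level gives a 43.5 kcal/mol reaction energy in electronic energy between the separate, relaxed molecules of the two sides at B3LYP-D3(BJ)/def2-SVP in the gas phase. Next comes a 38.7 kcal/mol reaction energy in electronic energy between the separate, relaxed molecules of the two sides at B3LYP/def2-SVP//B3LYP-D3(BJ)/def2-SVP in the gas phase. The remaining level gives a 44.7 kcal/mol reaction energy in electronic energy between the separate, relaxed molecules of the two sides at M06-2X/def2-TZVP//B3LYP-D3(BJ)/def2-SVP in the gas phase.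

B: Back to the barrier. What is the shift at the first single point?

A: Going from B3LYP-D3(BJ)/def2-SVP to B3LYP/def2-SVP//B3LYP-D3(BJ)/def2-SVP, in electronic energy in the gas phase, moves the barrier, counted from the reactant at its lowest located minimum, by 0.2 kcal/mol, which counts as about the same.

B: And at the second?

A: Going from B3LYP-D3(BJ)/def2-SVP to M06-2X/def2-TZVP//B3LYP-D3(BJ)/def2-SVP, in electronic energy in the gas phase, raises the barrier, counted from the reactant at its lowest located minimum, by 5.2 kcal/mol.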